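Which groups sit on or next to the reacting atoms? The structures come as one labelled reaction: `Fc1cc(F)cc([C:1]#[N+:3][CH-:2][C:10]2=[C:6]([CH3:7])CCC2)c1>>Fc1cc(F)cc(/[CH:1]=[N:3]/[CH:2]=[C:10]2/CCC[C:6]2=[CH2:7])c1`.

As drawn, from left to right, this step is a [1,6] shift of hydrogen from a methyl group, cis to the dipole on the far carbon of the vinyl group, to the nitrile carbon of a C-vinyl nitrile ylide, giving a 2-azatriene.

What does the receiving carbon carry? In the reactant, C1 is bonded to a phenyl ring with a fluorine on each of its two meta positions, and a triple bond joins it to N3, which bears the formal positive charge. C1 carries no hydrogen.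

Where does the migrating hydrogen start? H7 is one of the three hydrogens of the methyl carbon C7. C7 is attached to C6, and a double bond joins C6 to C10. The ring drawn there has five members, all carbon. C10 bears C2, which has one hydrogen and the formal negative charge, and C2 is joined to N3. The atoms from the methyl carbon to the nitrile carbon run C7, C6, C10, C2, N3, C1, a chain of six.

Which bonds change? H7-C7 breaks and H7-C1 forms. C7-C6 rises to a double bond, C10-C2 rises to a double bond, and C6-C10 drops to a single bond.

What is new in the product? It carries no formal charges, C7 is now a methylene end on the ring, and C1 bears the former H7, the fluorinated phenyl ring and a double bond to N3.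

Geometries from B3LYP-D3(BJ)/def2-SVP; on them electronic energies in the gas phase, barriers from the reactant at its lowest located minimum. From B3LYP-D3(BJ)/def2-SVP to ωB97M-V/def2-TZVP this step's barrier goes from 14.1 kcal/mol to 17.3 kcal/mol: by +3.2 kcal/mol. The moves of 166 steps computed alike in its class have the median +2.8 kcal/mol; eight of ten moves range from +2.0 kcal/mol to +3.6 kcal/mol: this step lies inside that span. Take what B3LYP-D3(BJ)/def2-SVP gives for the barrier of a next step computed alike, add the class's median, and the result estimates the ωB97M-V/def2-TZVP barrier within an allowance of 0.8 kcal/mol: eight of ten or more of the counted steps lay inside. Left as they are, this step's two barriers are 3.2 kcal/mol apart; the median puts the sum at 16.9 kcal/mol, a distance of 0.4 kcal/mol: within the allowance. The 166 steps counted include this step.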